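Notes to self on the bonds to make and break in `C[C:3]1=[CH:6][CH2:9][CH2:8][CH:5]=[C:1]1F.[CH:2]#[CH:11]>>C[c:3]1[cH:6][cH:9][cH:8][cH:5][c:1]1F.[CH2:2]=[CH2:11]`: H9-C2 and H8-C11 are new, H9-C9 and C8-H8 are lost. As drawn, from left to right, this step is a transfer of two hydrogens from a cyclohexadiene to an alkyne, drawn as one step. The cyclohexadiene is `C[C:3]1=[CH:6][CH2:9][CH2:8][CH:5]=[C:1]1F`, a six-membered carbon ring with double bonds at C3-C6 and C5-C1, a methyl group on C3 and a fluorine on the neighbouring C1. C9 and C8 are its two saturated ring atoms, bonded to each other; each carries two hydrogens and no other group, H9 being one of the pair on C9 and H8 one of the pair on C8. The alkyne is `[CH:2]#[CH:11]`, acetylene: C2 and C11 joined by a triple bond, with one hydrogen on each. C9-C8, C9-C6, C8-C5 and C1-C3, all single in the diene, gain double-bond character, and C3-C6 and C5-C1 give up part of theirs. The products are `C[c:3]1[cH:6][cH:9][cH:8][cH:5][c:1]1F`, whose new benzene ring has one hydrogen each on C9 and C8, and `[CH2:2]=[CH2:11]`, ethylene, with a double bond at C2-C11 and two hydrogens on each of these carbons. Barriers from the separated molecules, in electronic energy, in the gas phase, on geometries optimised at B3LYP-D3(BJ)/def2-SVP. From B3LYP-D3(BJ)/def2-SVP to ωB97M-V/def2-TZVP this step's barrier goes from 23.0 kcal/mol to 33.9 kcal/mol: by +10.9 kcal/mol. The median move among 46 steps of its class computed alike is +11.0 kcal/mol; eight of ten are found in the span from +10.8 kcal/mol to +11.4 kcal/mol: this step lies inside that span. The class's median added to the barrier at B3LYP-D3(BJ)/def2-SVP estimates the barrier at ωB97M-V/def2-TZVP for a next step computed alike, 0.4 kcal/mol being the allowance: for eight of ten or more of the counted steps the allowance was enough. With no median added, this step's two barriers, 23.0 kcal/mol and 33.9 kcal/mol, are 10.9 kcal/mol apart; with the median added the sum reads 34.0 kcal/mol and misses by 0.1 kcal/mol: within the allowance. This step is not among the 46 steps counted.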